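`C/[N:5]=[N+:3](\C)[N-:6]C1CC1.FC[C:7]#[CH:1]`

Notes to self on one saddle point. The ring in which the bonds change has five atoms, N5, N3, N6, C1 and C7, in this reaction as drawn: `C/[N:5]=[N+:3](\C)[N-:6]C1CC1.FC[C:7]#[CH:1]>>C[N:5]1[N:3](C)[N:6](C2CC2)[CH:1]=[C:7]1CF`. As drawn, from left to right, this step is a 1,3-dipolar cycloaddition of an azimine to an alkyne. On the left, N5 carries a methyl group, N3 carries a methyl group and the formal positive charge, and N6 carries the cyclopropyl group and the formal negative charge. In the other partner, C7 bears the fluoromethyl group and C1 is the terminal carbon. Two bonds form, N5-C7 and N6-C1, and the new ring closes. N5-N3 drops to a single bond. C7-C1 is drawn triple on the left and double on the right.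

How high is the barrier of this step? How many different numbers does one saddle point carry? How far does the number move with the level of theory?

For the starting number, the convention: unless something else is named, an energy here is an electronic energy at ωB97M-V/def2-TZVP on geometries from B3LYP-D3(BJ)/def2-SVP in the gas phase, and a barrier is counted from the separated molecules. The calculation finds a barrier in electronic energy above the separated molecules at ωB97M-V/def2-TZVP//B3LYP-D3(BJ)/def2-SVP in the gas phase that comes to 14.0 kcal/mol.

Now walk through the kinds of energy, starting from that bare electronic value. With zero-point energy included, the step shows a barrier in electronic energy with zero-point energy above the separated molecules at ωB97M-V/def2-TZVP//B3LYP-D3(BJ)/def2-SVP in the gas phase that comes to 15.1 kcal/mol. The enthalpy of activation is the enthalpy of the transition state minus the enthalpy of the separated reactants at a given temperature. Enthalpy comes in as a barrier in enthalpy above the separated molecules at ωB97M-V/def2-TZVP//B3LYP-D3(BJ)/def2-SVP in the gas phase that comes to 14.6 kcal/mol. Free energy brings a barrier in free energy (harmonic, 1 atm) above the separated molecules at ωB97M-V/def2-TZVP//B3LYP-D3(BJ)/def2-SVP in the gas phase that comes to 28.2 kcal/mol. The low-mode treatment gives a barrier in free energy (low modes after Grimme, 1 atm) above the separated molecules at ωB97M-V/def2-TZVP//B3LYP-D3(BJ)/def2-SVP in the gas phase that comes to 28.4 kcal/mol. The standard state is the remaining switch, and the harmonic treatment then shows a barrier in free energy (harmonic, 1 M) above the separated molecules at ωB97M-V/def2-TZVP//B3LYP-D3(BJ)/def2-SVP in the gas phase that comes to 26.3 kcal/mol. Its low-mode partner is a barrier in free energy (low modes after Grimme, 1 M) above the separated molecules at ωB97M-V/def2-TZVP//B3LYP-D3(BJ)/def2-SVP in the gas phase that comes to 26.5 kcal/mol.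

Same geometries, other levels now. Keeping the structures of the saddle point and of the minima on both sides as B3LYP-D3(BJ)/def2-SVP gave them, the barrier in electronic energy above the separated molecules in the gas phase is 9.8 kcal/mol at B3LYP-D3(BJ)/def2-SVP, 10.2 kcal/mol at M06-2X/6-31G(d), 14.5 kcal/mol at M06-2X/def2-TZVP, 12.4 kcal/mol at ωB97X-D/def2-SVP and 14.0 kcal/mol at ωB97M-V/def2-TZVP. Taking the levels one at a time, set against B3LYP-D3(BJ)/def2-SVP, M06-2X/6-31G(d)//B3LYP-D3(BJ)/def2-SVP moves the barrier, counted from the separated molecules, by 0.3 kcal/mol, which counts as about the same, both in electronic energy in the gas phase. Next in line, set against B3LYP-D3(BJ)/def2-SVP, M06-2X/def2-TZVP//B3LYP-D3(BJ)/def2-SVP raises the barrier, counted from the separated molecules, by 4.7 kcal/mol, both in electronic energy in the gas phase. For the remaining pairing, set against B3LYP-D3(BJ)/def2-SVP, ωB97X-D/def2-SVP//B3LYP-D3(BJ)/def2-SVP raises the barrier, counted from the separated molecules, by 2.6 kcal/mol, both in electronic energy in the gas phase.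

Solvent comes last, in four continuum treatments. Taking one, going from the gas phase to a conductor-like polarizable continuum model of acetonitrile at B3LYP-D3(BJ)/def2-SVP, in electronic energy, raises the barrier, counted from the separated molecules, by 3.3 kcal/mol. Swapping the model, going from the gas phase to the SMD (solvation model based on density) continuum model of acetonitrile at B3LYP-D3(BJ)/def2-SVP, in electronic energy, raises the barrier, counted from the separated molecules, by 2.6 kcal/mol. Changing the solvent, going from the gas phase to a conductor-like polarizable continuum model of toluene at B3LYP-D3(BJ)/def2-SVP, in electronic energy, raises the barrier, counted from the separated molecules, by 1.9 kcal/mol. Swapping the model again, going from the gas phase to the SMD (solvation model based on density) continuum model of toluene at B3LYP-D3(BJ)/def2-SVP, in electronic energy, moves the barrier, counted from the separated molecules, by 1.0 kcal/mol, which counts as about the same.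

Where does the step lead? The path ends with a reaction energy in electronic energy between the minima at the two ends of the path at B3LYP-D3(BJ)/def2-SVP in the gas phase that comes to -43.4 kcal/mol. The calculation also has a reaction energy in electronic energy between the minima at the two ends of the path at ωB97M-V/def2-TZVP//B3LYP-D3(BJ)/def2-SVP in the gas phase that comes to -45.0 kcal/mol.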